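`CO[C@@H]1[C@@H](C=O)[C@H:1]2[N:2]=[N:6][C@:7]1(C)[N:5]=[N:9]2`

Look at the two carbons that carry this reaction, C1 and C7, as they stand in `CO[C@@H]1[C@@H](C=O)[C@H:1]2[N:2]=[N:6][C@:7]1(C)[N:5]=[N:9]2>>CO[C@@H]1[C@@H](C=O)[CH:1]=[N:2][N:6]=[C:7]1C.[N:9]#[N:5]`. What sits on them? C1 bears a hydrogen, and its neighbour in the carbon bridge bears a formyl group. C7 bears a methyl group, and its neighbour in that bridge bears a methoxy group. Two nitrogen bridges also span C1 and C7: one of N2 and N6, the other of N5 and N9. Which bonds have to go? You can read that off the drawing: C7-N5 and N9-C1 break, and N5 and N9 leave as a molecule of dinitrogen. What stays behind is a six-membered ring of C1, N2, N6, C7 and the two carbons of the carbon bridge. In that ring, C1-N2 and C7-N6 rise to double bonds, and N2-N6 drops to a single bond; in the departing dinitrogen, N5-N9 rises to a triple bond.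

As drawn, from left to right, this step is a retro-Diels-Alder loss of dinitrogen from the bicyclic adduct of an azine and an alkene.

Two questions are open now. How high is the barrier, and how much does that number depend on the level you pick? Begin with the geometries: the saddle point and the minima on both sides were optimised at B3LYP-D3(BJ)/def2-SVP, and each other level you meet here is a single point on those geometries. Unless something else is named, an energy here is an electronic energy at B3LYP-D3(BJ)/def2-SVP in the gas phase, and a barrier is counted from the reactant at its lowest located minimum. For the step itself, the calculation gives a barrier of 8.5 kcal/mol at B3LYP-D3(BJ)/def2-SVP in the gas phase, in electronic energy, above the reactant at its lowest located minimum. For the whole reaction you get a -32.4 kcal/mol reaction energy at B3LYP-D3(BJ)/def2-SVP in the gas phase, in electronic energy, between the separate, relaxed molecules of the two sides.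

Keep the basis set for the moment and take the next level. Here the step has a barrier of 8.2 kcal/mol at B3LYP/def2-SVP//B3LYP-D3(BJ)/def2-SVP in the gas phase, in electronic energy, above the reactant at its lowest located minimum. The reaction comes with a -37.9 kcal/mol reaction energy at B3LYP/def2-SVP//B3LYP-D3(BJ)/def2-SVP in the gas phase, in electronic energy, between the separate, relaxed molecules of the two sides. From B3LYP-D3(BJ)/def2-SVP to B3LYP/def2-SVP//B3LYP-D3(BJ)/def2-SVP the barrier, counted from the reactant at its lowest located minimum, moves by 0.3 kcal/mol, which counts as about the same; both barriers are in electronic energy in the gas phase.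

Now change the basis set alone. You find a barrier of 8.4 kcal/mol at B3LYP-D3(BJ)/6-31G(d)//B3LYP-D3(BJ)/def2-SVP in the gas phase, in electronic energy, above the reactant at its lowest located minimum. Beside it stands a -30.4 kcal/mol reaction energy at B3LYP-D3(BJ)/6-31G(d)//B3LYP-D3(BJ)/def2-SVP in the gas phase, in electronic energy, between the separate, relaxed molecules of the two sides. From B3LYP-D3(BJ)/def2-SVP to B3LYP-D3(BJ)/6-31G(d)//B3LYP-D3(BJ)/def2-SVP the barrier, counted from the reactant at its lowest located minimum, moves by 0.1 kcal/mol, which counts as about the same; both barriers are in electronic energy in the gas phase.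

What happens with another name on the level, back on the basis set of the geometries? The step then shows a barrier of 11.7 kcal/mol at PBE0-D3(BJ)/def2-SVP//B3LYP-D3(BJ)/def2-SVP in the gas phase, in electronic energy, above the reactant at its lowest located minimum. The reaction shows a -24.3 kcal/mol reaction energy at PBE0-D3(BJ)/def2-SVP//B3LYP-D3(BJ)/def2-SVP in the gas phase, in electronic energy, between the separate, relaxed molecules of the two sides. From B3LYP-D3(BJ)/def2-SVP to PBE0-D3(BJ)/def2-SVP//B3LYP-D3(BJ)/def2-SVP the barrier, counted from the reactant at its lowest located minimum, rises by 3.2 kcal/mol; both barriers are in electronic energy in the gas phase.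

Two levels remain, each with a basis set of its own. One of them yields a barrier of 10.2 kcal/mol at M06-2X/6-311+G(d,p)//B3LYP-D3(BJ)/def2-SVP in the gas phase, in electronic energy, above the reactant at its lowest located minimum. With it comes a -36.2 kcal/mol reaction energy at M06-2X/6-311+G(d,p)//B3LYP-D3(BJ)/def2-SVP in the gas phase, in electronic energy, between the separate, relaxed molecules of the two sides. From B3LYP-D3(BJ)/def2-SVP to M06-2X/6-311+G(d,p)//B3LYP-D3(BJ)/def2-SVP the barrier, counted from the reactant at its lowest located minimum, rises by 1.7 kcal/mol; both barriers are in electronic energy in the gas phase.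

And the remaining one? You read a barrier of 11.4 kcal/mol at ωB97M-V/def2-TZVP//B3LYP-D3(BJ)/def2-SVP in the gas phase, in electronic energy, above the reactant at its lowest located minimum. For the reaction, there is a -35.3 kcal/mol reaction energy at ωB97M-V/def2-TZVP//B3LYP-D3(BJ)/def2-SVP in the gas phase, in electronic energy, between the separate, relaxed molecules of the two sides. From B3LYP-D3(BJ)/def2-SVP to ωB97M-V/def2-TZVP//B3LYP-D3(BJ)/def2-SVP the barrier, counted from the reactant at its lowest located minimum, rises by 2.9 kcal/mol; both barriers are in electronic energy in the gas phase.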